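`C[C:7]#[N+:3][S-:9].CO[C:8]1=[CH:6]CCC1=O`

On one side, C7 carries a methyl group and is triple-bonded to N3, which bears a positive formal charge. N3 also holds S9, which bears a negative formal charge. On the other side, C8 carries a methoxy group and is bonded to a ring carbonyl carbon. C8 is double-bonded to C6, which bears one hydrogen and a ring methylene. That alkene sits in a five-membered ring.

What do these partners do? The reaction as drawn is `C[C:7]#[N+:3][S-:9].CO[C:8]1=[CH:6]CCC1=O>>CO[C@@:8]12C(=O)CC[C@@H:6]1[S:9][N:3]=[C:7]2C`. The bonds C7-C8 and S9-C6 form, C7-N3 drops to a double bond, and C8-C6 drops to a single bond. The product has a second five-membered ring, holding sulfur and nitrogen, fused to the first. The step drawn here, read from left to right, is a 1,3-dipolar cycloaddition of a nitrile sulfide to an alkene.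

What might one foresee from the structures? The forecaster reasoned that a poorly stabilised dipole should react fast. It reasoned that the new quaternary centre at C8 would work against that. The forecaster expected the lost conjugation between alkene and carbonyl to add to the barrier as well. For the overall energy, the forecaster reasoned that two sigma bonds replacing two pi bonds should release energy. It thought that the dipole's relief from charge separation would help, and that the new fused ring and the lost conjugation would trim the gain.

How high is the barrier, then? The level is ωB97M-V/def2-TZVP//B3LYP-D3(BJ)/def2-SVP in the gas phase and the energies are given in electronic energy, unless something else is named; a barrier is counted from the separated molecules. The step faces an 8.5 kcal/mol barrier in electronic energy above the separated molecules at ωB97M-V/def2-TZVP//B3LYP-D3(BJ)/def2-SVP in the gas phase. The blind forecast of 13.0 kcal/mol for the barrier in electronic energy above the separated molecules at ωB97M-V/def2-TZVP//B3LYP-D3(BJ)/def2-SVP in the gas phase lies 4.5 kcal/mol over the calculated value.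

Does the kind of energy move that number? Zero-point energy is the vibrational energy that a molecule keeps even in its lowest state. With this term counted, the step faces a 9.5 kcal/mol barrier in electronic energy with zero-point energy above the separated molecules at ωB97M-V/def2-TZVP//B3LYP-D3(BJ)/def2-SVP in the gas phase. As an enthalpy, the step shows an 8.9 kcal/mol barrier in enthalpy above the separated molecules at ωB97M-V/def2-TZVP//B3LYP-D3(BJ)/def2-SVP in the gas phase. The free energy brings a 21.8 kcal/mol barrier in free energy (harmonic, 1 atm) above the separated molecules at ωB97M-V/def2-TZVP//B3LYP-D3(BJ)/def2-SVP in the gas phase. Read as a shift, going from electronic energy to free energy (harmonic, 1 atm) at B3LYP-D3(BJ)/def2-SVP in the gas phase raises the barrier, counted from the separated molecules, by 13.3 kcal/mol. The treatment of the low modes brings a 22.2 kcal/mol barrier in free energy (low modes after Grimme, 1 atm) above the separated molecules at ωB97M-V/def2-TZVP//B3LYP-D3(BJ)/def2-SVP in the gas phase. The standard state comes next, with a 19.9 kcal/mol barrier in free energy (harmonic, 1 M) above the separated molecules at ωB97M-V/def2-TZVP//B3LYP-D3(BJ)/def2-SVP in the gas phase and a 20.3 kcal/mol barrier in free energy (low modes after Grimme, 1 M) above the separated molecules at ωB97M-V/def2-TZVP//B3LYP-D3(BJ)/def2-SVP in the gas phase.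

What happens when the geometries stay and the method changes? On the geometries optimised at B3LYP-D3(BJ)/def2-SVP, the saddle point's and those of the minima on both sides, the barrier in electronic energy above the separated molecules in the gas phase comes to 3.9 kcal/mol at B3LYP-D3(BJ)/def2-SVP, 7.8 kcal/mol at B3LYP-D3(BJ)/def2-TZVP, 7.9 kcal/mol at M06-2X/6-311+G(d,p), 8.0 kcal/mol at ωB97X-D/def2-SVP and 8.5 kcal/mol at ωB97M-V/def2-TZVP. Each method can also be held against the one that made the geometries. Set against B3LYP-D3(BJ)/def2-SVP, B3LYP-D3(BJ)/def2-TZVP//B3LYP-D3(BJ)/def2-SVP raises the barrier, counted from the separated molecules, by 3.9 kcal/mol, both in electronic energy in the gas phase. In the same way, set against B3LYP-D3(BJ)/def2-SVP, M06-2X/6-311+G(d,p)//B3LYP-D3(BJ)/def2-SVP raises the barrier, counted from the separated molecules, by 4.0 kcal/mol, both in electronic energy in the gas phase. Likewise, set against B3LYP-D3(BJ)/def2-SVP, ωB97X-D/def2-SVP//B3LYP-D3(BJ)/def2-SVP raises the barrier, counted from the separated molecules, by 4.1 kcal/mol, both in electronic energy in the gas phase.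

Where does the step lead? The two sides show a reaction energy in electronic energy between the separate, relaxed molecules of the two sides at ωB97M-V/def2-TZVP//B3LYP-D3(BJ)/def2-SVP in the gas phase that comes to -42.2 kcal/mol. The blind forecast of -42.0 kcal/mol for the reaction energy in electronic energy between the separate, relaxed molecules of the two sides at ωB97M-V/def2-TZVP//B3LYP-D3(BJ)/def2-SVP in the gas phase lies 0.2 kcal/mol over the calculated value and counts as a hit. The path shows a reaction energy in electronic energy between the minima at the two ends of the path at ωB97M-V/def2-TZVP//B3LYP-D3(BJ)/def2-SVP in the gas phase that comes to -30.3 kcal/mol. The same path shows a reaction energy in electronic energy between the minima at the two ends of the path at B3LYP-D3(BJ)/def2-SVP in the gas phase that comes to -20.2 kcal/mol.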